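An ester group sits on one reacting carbon and a methyl group on the other: `COC(=O)[CH:5]=[N+:1]=[N-:7].C[CH:8]=[S:2]>>COC(=O)[C@@H:5]1[N:1]=[N:7][C@H:8](C)[S:2]1`.

As drawn, from left to right, this step is a 1,3-dipolar cycloaddition of a diazo compound to a thiocarbonyl group.

What does each molecule bring to the step? In `COC(=O)[CH:5]=[N+:1]=[N-:7]`, C5 carries one hydrogen and the carbonyl carbon of the methyl ester, and it is double-bonded to N1. N1 bears the formal positive charge and is double-bonded to the terminal N7, which bears the formal negative charge. In `C[CH:8]=[S:2]`, C8 carries one hydrogen and the methyl group, and it is double-bonded to S2.

Which bonds change? Two bonds form: C5-S2 joins the ester-bearing carbon to sulfur, and N7-C8 joins the terminal nitrogen to the methyl-bearing carbon. C5-N1 drops to a single bond, and S2-C8 drops to a single bond.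

What is drawn in the product? `COC(=O)[C@@H:5]1[N:1]=[N:7][C@H:8](C)[S:2]1` is a five-membered ring of C5, N1, N7, C8 and S2, with S2 between the two carbons. Both formal charges are gone, and C5 and C8 are stereocentres, each drawn with a defined configuration.

No structure was relaxed in a solvent model: each such model acts on the gas-phase geometries as they are; the level is B3LYP-D3(BJ)/def2-SVP throughout, and the kind of energy is electronic; the zero of every barrier is the separated molecules.

This step has a barrier of 3.8 kcal/mol in the gas phase and one of 5.6 kcal/mol in a conductor-like polarizable continuum model of acetonitrile: the change of medium shifts the barrier by +1.8 kcal/mol.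

Taking the 46 counted steps of the class together, the barrier shifts by a median of +1.8 kcal/mol, in eight of ten steps by +0.8 kcal/mol to +2.6 kcal/mol; this step belongs to those counted and lies within that span.

As for a further step of this class, its barrier in the gas phase plus 1.8 kcal/mol stands for the one in the conductor-like model of acetonitrile; the margin that goes with the estimate is 1.0 kcal/mol (so far does the span reach from its median); no error of a continuum model is in that margin, only the spread of the shift; with 1.0 kcal/mol of margin on 1.8 kcal/mol, eight cases of ten share the sign of the shift, while its size runs from +0.8 kcal/mol to +2.6 kcal/mol.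

Put to this step, the rule gives 3.8 kcal/mol plus 1.8 kcal/mol, or 5.6 kcal/mol: to the tenth the barrier computed in the conductor-like model of acetonitrile; without the 1.8 kcal/mol of the rule the gap is 1.8 kcal/mol.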